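The ring of six atoms in which the bonds change takes four carbons from one molecule and two from the other, as the reaction is drawn: `Cl/[CH:3]=[CH:6]/[CH:2]=[CH2:8].C=CC(=O)[CH:1]=[CH2:4]>>C=CC(=O)[C@H:1]1[CH2:8][CH:2]=[CH:6][C@H:3](Cl)[CH2:4]1`. The first molecule is an open-chain diene of four carbons: C8 is its methylene end, C2 and C6 are its inner carbons, and C3 at the other end carries a chlorine atom. The second is a ketone with a vinyl group on each side of its carbonyl carbon. One of these vinyl groups reacts: C4 is its methylene end, and C1 is the carbon attached directly to the carbonyl group. The path taken here is the exo one, with the carbonyl group s-cis. C8-C1 forms, joining the methylene end of the diene to the carbon next to the carbonyl group, and C3-C4 forms, joining the chlorine-bearing carbon to the other methylene end. C2-C6 rises to a double bond, while C8-C2, C6-C3 and C1-C4 each drop to a single bond. In the product, C3 is a ring carbon bearing chlorine and hydrogen, and C1 is a ring carbon bearing hydrogen and the carbonyl group.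

We have computed 50 reactions of this reaction's class ourselves and counted them into a card (a summary in numbers, counted over reactions of one class); as drawn, each of them is a Diels-Alder reaction; these reactions all pair itaconic anhydride or a monosubstituted alkene with a 1-substituted or 2-substituted open-chain diene, or a 1,1-disubstituted alkene with a 2-substituted one; the card takes, of each reaction, the path that puts the dienophile's carbonyl group on its double bond exo (away from the diene's inner carbons) and places the carbon that bears it 1,3 to the diene's substituted carbon on the new ring. A barrier counts from the separated molecules; all energies are electronic, at ωB97M-V/def2-TZVP//B3LYP-D3(BJ)/def2-SVP in the gas phase. Eight of ten barriers of the card lie between 15.3 kcal/mol and 22.0 kcal/mol; the median is 16.7 kcal/mol. The card's test on itself: each member is left out in turn and given the median of the others; the mean absolute error is 2.0 kcal/mol, and 72% of the estimates lie within two kcal/mol. Estimated from the other members alone, this reaction's barrier is 16.7 kcal/mol. Calculated, this reaction's barrier is 15.8 kcal/mol. Among the card's barriers this one lies inside the span that holds eight of ten. The estimate missed by 0.9 kcal/mol, too high; that is smaller than the card's mean error of 2.0 kcal/mol. The card tells the two forming bonds by their length: in each of its reactions the shorter one and the longer one; at the saddle point, in eight of ten of the card's reactions the shorter forming bond (C3-C4 here) measures between 2.05 Å and 2.13 Å; the card's estimate is 2.10 Å, the calculated length 2.09 Å; in eight of ten of the card's reactions the longer forming bond (C8-C1 here) measures between 2.39 Å and 2.50 Å; the card's estimate is 2.46 Å, the calculated length 2.45 Å.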